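Start with what the drawing shows. In `c1coc(/[CH:5]=[CH:6]\[O:7][CH2:4][CH:1]=[CH2:8])c1` a furan ring sits on C5, and C5 is doubly bonded to C6. C6 carries the ether oxygen O7, and O7 is tied to the methylene carbon C4. C4 is bonded to C1, and C1 is doubly bonded to the terminal methylene C8. Two alkenes are thus joined through one oxygen atom.

The product `c1coc([C@@H:5]([CH2:8][CH:1]=[CH2:4])[CH:6]=[O:7])c1` tells which bonds have to change. C5-C8 forms, and O7-C4 breaks. C6-O7 rises to a double bond, which leaves an aldehyde group next to C5. C4-C1 rises to a double bond, while C5-C6 drops to a single bond and C1-C8 drops to a single bond. C5 ends as a stereocentre that bears the furan ring, the aldehyde group and the allyl chain. At the saddle point the reacting atoms form a ring of six atoms, and the optimised structure has it as a boat.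

How high does this saddle point lie, and how far does the answer depend on the level that is asked? Before any energy can be quoted, its terms have to be fixed: unless something else is named, an energy here is an electronic energy at B3LYP-D3(BJ)/def2-SVP in the gas phase, and a barrier is counted from the reactant at its lowest located minimum. The saddle point and the minima on both sides were optimised there, and every other level named below is taken on those geometries.

For the geometry's own level the calculation finds a 27.8 kcal/mol barrier in electronic energy above the reactant at its lowest located minimum at B3LYP-D3(BJ)/def2-SVP in the gas phase. What does the step return once it is over? The same level has a reaction energy in electronic energy between the separate, relaxed molecules of the two sides at B3LYP-D3(BJ)/def2-SVP in the gas phase that comes to -11.7 kcal/mol.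

What becomes of the barrier when the basis set is exchanged and the rest of the name is kept? On the same geometries the step shows a 25.8 kcal/mol barrier in electronic energy above the reactant at its lowest located minimum at B3LYP-D3(BJ)/6-31G(d)//B3LYP-D3(BJ)/def2-SVP in the gas phase. As a shift, set against B3LYP-D3(BJ)/def2-SVP, B3LYP-D3(BJ)/6-31G(d)//B3LYP-D3(BJ)/def2-SVP lowers the barrier, counted from the reactant at its lowest located minimum, by 2.0 kcal/mol, both in electronic energy in the gas phase.

And with the dispersion term struck from that name? Computed so, the step has a 30.2 kcal/mol barrier in electronic energy above the reactant at its lowest located minimum at B3LYP/6-31G(d)//B3LYP-D3(BJ)/def2-SVP in the gas phase. Here, set against B3LYP-D3(BJ)/def2-SVP, B3LYP/6-31G(d)//B3LYP-D3(BJ)/def2-SVP raises the barrier, counted from the reactant at its lowest located minimum, by 2.4 kcal/mol, both in electronic energy in the gas phase.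

Next comes another functional in the geometry's own basis set. What does it say? On those geometries the result is a 32.3 kcal/mol barrier in electronic energy above the reactant at its lowest located minimum at PBE0-D3(BJ)/def2-SVP//B3LYP-D3(BJ)/def2-SVP in the gas phase. Held beside the starting value, set against B3LYP-D3(BJ)/def2-SVP, PBE0-D3(BJ)/def2-SVP//B3LYP-D3(BJ)/def2-SVP raises the barrier, counted from the reactant at its lowest located minimum, by 4.4 kcal/mol, both in electronic energy in the gas phase.

The same functional name with the triple-zeta basis set is the next thing to know. In that case, set against B3LYP-D3(BJ)/def2-SVP, PBE0-D3(BJ)/def2-TZVP//B3LYP-D3(BJ)/def2-SVP raises the barrier, counted from the reactant at its lowest located minimum, by 3.2 kcal/mol, both in electronic energy in the gas phase.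

One name remains, again in the geometry's own basis set. For it, set against B3LYP-D3(BJ)/def2-SVP, ωB97X-D/def2-SVP//B3LYP-D3(BJ)/def2-SVP raises the barrier, counted from the reactant at its lowest located minimum, by 8.2 kcal/mol, both in electronic energy in the gas phase.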